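How high is the barrier of the step `CC[N+:7](=[CH2:3])[CH-:8][C:2](C)=[C:9](C)[CH3:4]>>CC[N:7]([CH3:3])/[CH:8]=[C:2](/C)[C:9](C)=[CH2:4]`, and how far does that number differ from one level of theory to another?

The bond to be made is H4-C3 and the bond to be broken is H4-C4. The step drawn here, read from left to right, is a [1,6] shift of hydrogen from a methyl group, cis to the dipole on the far carbon of the vinyl group, to the methylene end of a vinyl azomethine ylide, giving an N-methyl-1-aminodiene.

The drawn structures give the rest of the bond changes. C4 is the methyl carbon on C9, and C3 is the methylene carbon on N7. These two carbons are the ends of a chain of six atoms: C3, N7, C8, C2, C9, C4. In the reactant, N7 carries a formal positive charge and C8 a formal negative charge, and the product carries no formal charges. Along the chain, C4-C9 rises to a double bond and C2-C8 rises to a double bond. C9-C2 drops to a single bond, and N7-C3 drops to a single bond.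

The saddle point and the minima on both sides were optimised at B3LYP-D3(BJ)/def2-SVP in the gas phase. Every other level below is a single point on those geometries. What is open can be put as questions. What barrier does each level give for this saddle point? What reaction energy does each level give? How large is each shift against the level of the geometries?

Unless the sentence names something else, read every energy as electronic energy at B3LYP-D3(BJ)/def2-SVP in the gas phase and every barrier as measured from the reactant at its lowest located minimum.

The calculation gives the step a barrier that comes to 3.4 kcal/mol above the reactant at its lowest located minimum, in electronic energy at B3LYP-D3(BJ)/def2-SVP in the gas phase. For the whole step there is a -22.1 kcal/mol reaction energy between the reactant and the product, each at its lowest located minimum, in electronic energy at B3LYP-D3(BJ)/def2-SVP in the gas phase.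

The single points come next, one level after another. The first of them gives the step a barrier that comes to 4.0 kcal/mol above the reactant at its lowest located minimum, in electronic energy at PBE0-D3(BJ)/def2-TZVP//B3LYP-D3(BJ)/def2-SVP in the gas phase. The same step carries a -21.4 kcal/mol reaction energy between the reactant and the product, each at its lowest located minimum, in electronic energy at PBE0-D3(BJ)/def2-TZVP//B3LYP-D3(BJ)/def2-SVP in the gas phase. With B3LYP-D3(BJ)/def2-SVP as the reference, PBE0-D3(BJ)/def2-TZVP//B3LYP-D3(BJ)/def2-SVP moves the barrier, counted from the reactant at its lowest located minimum, by no more than 0.6 kcal/mol, in electronic energy in the gas phase: the two values count as about the same.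

Next, the saddle point stands at a barrier that comes to 6.8 kcal/mol above the reactant at its lowest located minimum, in electronic energy at M06-2X/def2-TZVP//B3LYP-D3(BJ)/def2-SVP in the gas phase. Reactant and product are separated by a -24.3 kcal/mol reaction energy between the reactant and the product, each at its lowest located minimum, in electronic energy at M06-2X/def2-TZVP//B3LYP-D3(BJ)/def2-SVP in the gas phase. With B3LYP-D3(BJ)/def2-SVP as the reference, M06-2X/def2-TZVP//B3LYP-D3(BJ)/def2-SVP gives a barrier, counted from the reactant at its lowest located minimum, that is 3.4 kcal/mol higher, in electronic energy in the gas phase.

Two levels remain, and they differ in basis set. With the first of these, the step shows a barrier that comes to 5.5 kcal/mol above the reactant at its lowest located minimum, in electronic energy at ωB97X-D/6-311+G(d,p)//B3LYP-D3(BJ)/def2-SVP in the gas phase. Its energy balance is a -25.2 kcal/mol reaction energy between the reactant and the product, each at its lowest located minimum, in electronic energy at ωB97X-D/6-311+G(d,p)//B3LYP-D3(BJ)/def2-SVP in the gas phase. With B3LYP-D3(BJ)/def2-SVP as the reference, ωB97X-D/6-311+G(d,p)//B3LYP-D3(BJ)/def2-SVP gives a barrier, counted from the reactant at its lowest located minimum, that is 2.1 kcal/mol higher, in electronic energy in the gas phase.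

The last level to read yields a barrier that comes to 6.0 kcal/mol above the reactant at its lowest located minimum, in electronic energy at ωB97X-D/def2-TZVP//B3LYP-D3(BJ)/def2-SVP in the gas phase. Beside that stands a -24.7 kcal/mol reaction energy between the reactant and the product, each at its lowest located minimum, in electronic energy at ωB97X-D/def2-TZVP//B3LYP-D3(BJ)/def2-SVP in the gas phase. With B3LYP-D3(BJ)/def2-SVP as the reference, ωB97X-D/def2-TZVP//B3LYP-D3(BJ)/def2-SVP gives a barrier, counted from the reactant at its lowest located minimum, that is 2.6 kcal/mol higher, in electronic energy in the gas phase.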